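Notes for later, on one step and the several numbers that can be called its barrier. Start from the drawing: `C[N+:4]([C-:1](c1ccccc1F)[CH:3]=[CH2:2])=[CH2:7]>>C[N:4]1[C:1](c2ccccc2F)=[CH:3][CH2:2][CH2:7]1`. N4 carries a methyl group and is double-bonded to the methylene end C7, with the formal plus charge on N4. C1, right next to N4, has the formal minus charge, a fluorophenyl ring and a vinyl group. C3 is the inner carbon of that vinyl group and C2 is its methylene end. So the two carbon termini, C7 and C2, sit at the ends of a chain running through N4, C1 and C3.

The product holds a five-membered ring with one nitrogen, and it carries no formal charges. C7-C2 forms. C1-C3 rises to a double bond. N4-C7 drops to a single bond, and C3-C2 drops to a single bond. The step drawn here, read from left to right, is a 1,5-electrocyclisation of a C-vinyl azomethine ylide.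

What does it cost to reach the saddle point between these two structures? Which kind of energy goes into that number, and from which zero is it counted? How far does the number move from one kind of energy to the next?

What follows is electronic energy at ωB97M-V/def2-TZVP on geometries from B3LYP-D3(BJ)/def2-SVP in the gas phase wherever nothing else is named, with each barrier counted from the reactant at its lowest located minimum. On that footing the step has a 10.6 kcal/mol barrier in electronic energy above the reactant at its lowest located minimum at ωB97M-V/def2-TZVP//B3LYP-D3(BJ)/def2-SVP in the gas phase.

Now the kinds of energy, one at a time, starting from that bare electronic value. With zero-point energy included, the step has a 10.4 kcal/mol barrier in electronic energy with zero-point energy above the reactant at its lowest located minimum at ωB97M-V/def2-TZVP//B3LYP-D3(BJ)/def2-SVP in the gas phase. Enthalpy is next, and there the step has a 10.0 kcal/mol barrier in enthalpy above the reactant at its lowest located minimum at ωB97M-V/def2-TZVP//B3LYP-D3(BJ)/def2-SVP in the gas phase. For free energy the calculation arrives at a 10.3 kcal/mol barrier in free energy (harmonic, 1 atm) above the reactant at its lowest located minimum at ωB97M-V/def2-TZVP//B3LYP-D3(BJ)/def2-SVP in the gas phase. The treatment of low modes comes next, and the step then has a 10.6 kcal/mol barrier in free energy (low modes after Grimme, 1 atm) above the reactant at its lowest located minimum at ωB97M-V/def2-TZVP//B3LYP-D3(BJ)/def2-SVP in the gas phase.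

The standard state is the reference concentration of a dissolved species, or the reference pressure of a gas, at which its free energy is quoted. Moving the harmonic free energy to the other standard state leaves the step with a 10.3 kcal/mol barrier in free energy (harmonic, 1 M) above the reactant at its lowest located minimum at ωB97M-V/def2-TZVP//B3LYP-D3(BJ)/def2-SVP in the gas phase. The same move on the low-mode free energy gives a 10.6 kcal/mol barrier in free energy (low modes after Grimme, 1 M) above the reactant at its lowest located minimum at ωB97M-V/def2-TZVP//B3LYP-D3(BJ)/def2-SVP in the gas phase.

From where is all of this counted? The reactant end of the path is a starting point of its own, and back with electronic energy the step has, from there, a 7.3 kcal/mol barrier in electronic energy above the minimum at the reactant end of the path at ωB97M-V/def2-TZVP//B3LYP-D3(BJ)/def2-SVP in the gas phase.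

Where does the step lead? The step has a reaction energy in electronic energy between the minima at the two ends of the path at B3LYP-D3(BJ)/def2-SVP in the gas phase that comes to -40.6 kcal/mol. The step ends with a reaction energy in electronic energy between the minima at the two ends of the path at ωB97M-V/def2-TZVP//B3LYP-D3(BJ)/def2-SVP in the gas phase that comes to -47.9 kcal/mol.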